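`C[N-:3][N+:4]#[C:2]C(F)(F)F.C/[CH:6]=[CH:8]/C=O`

Student: When somebody quotes the barrier of this cycloaddition, which number do they mean?

Tutor: Start with the ring of five atoms in which the bonds change: C2, N4 and N3 come from `C[N-:3][N+:4]#[C:2]C(F)(F)F`, C6 and C8 from `C/[CH:6]=[CH:8]/C=O`. C2-C8 forms and N3-C6 forms, which closes the ring of `C[N:3]1[N:4]=[C:2](C(F)(F)F)[C@@H:8](C=O)[C@@H:6]1C`. In the drawn product C8-C6 drops to a single bond and C2-N4 drops from a triple to a double bond. There is one saddle point on the way, with the aldehyde carbonyl group s-cis to the reacting C8-C6 double bond. How high does it lie, and above what? Any answer needs a convention. Here is ours: unless something else is named, an energy here is an electronic energy at ωB97M-V/def2-TZVP on geometries from B3LYP-D3(BJ)/def2-SVP in the gas phase, and a barrier is counted from the separated molecules.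

In that convention the calculation finds a barrier of 4.7 kcal/mol in electronic energy above the separated molecules at ωB97M-V/def2-TZVP//B3LYP-D3(BJ)/def2-SVP in the gas phase. This is the bare energy of the electrons with the nuclei held still.

Now walk through the kinds of energy. With the vibrations in their ground state the same saddle point shows a barrier of 5.8 kcal/mol in electronic energy with zero-point energy above the separated molecules at ωB97M-V/def2-TZVP//B3LYP-D3(BJ)/def2-SVP in the gas phase. With thermal terms it becomes a barrier of 5.3 kcal/mol in enthalpy above the separated molecules at ωB97M-V/def2-TZVP//B3LYP-D3(BJ)/def2-SVP in the gas phase. The step after that is the free energy. The free energy of activation is the difference in free energy between the transition state and the chosen starting point, and it is the quantity that enters the rate expression of transition state theory. For our pair the computed value is a barrier of 19.3 kcal/mol in free energy (harmonic, 1 atm) above the separated molecules at ωB97M-V/def2-TZVP//B3LYP-D3(BJ)/def2-SVP in the gas phase. On the geometry level itself, going from electronic energy to free energy (harmonic, 1 atm) at B3LYP-D3(BJ)/def2-SVP in the gas phase raises the barrier, counted from the separated molecules, by 14.7 kcal/mol.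

Two choices remain inside the free energy. One is how the softest vibrations are handled, and with the other treatment we obtain a barrier of 19.6 kcal/mol in free energy (low modes after Grimme, 1 atm) above the separated molecules at ωB97M-V/def2-TZVP//B3LYP-D3(BJ)/def2-SVP in the gas phase. The other is the standard state, and changing it leaves us with a barrier of 17.7 kcal/mol in free energy (low modes after Grimme, 1 M) above the separated molecules at ωB97M-V/def2-TZVP//B3LYP-D3(BJ)/def2-SVP in the gas phase.

Student: And from where is all this counted?

Tutor: Up to now, from the two molecules apart. There is a second starting point to count from, met once the two have come close. Counting from there, the optimised structures yield a barrier of 9.2 kcal/mol in electronic energy above the complex of the two partners at ωB97M-V/def2-TZVP//B3LYP-D3(BJ)/def2-SVP in the gas phase. In free energy the same zero leads to a barrier of 10.7 kcal/mol in free energy (low modes after Grimme, 1 M) above the complex of the two partners at ωB97M-V/def2-TZVP//B3LYP-D3(BJ)/def2-SVP in the gas phase. How far apart do the two zeros lie on the geometry level? There, counted from the complex of the two partners the barrier in electronic energy at B3LYP-D3(BJ)/def2-SVP in the gas phase is 7.3 kcal/mol higher than counted from the separated molecules. The depth of the complex is no sharp number here: in a double-zeta basis close partners borrow each other's basis functions, and that lowers both the complex and the transition state by a few kcal/mol against the separated molecules.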